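How high is the barrier when a hydrogen leaves carbon for palladium? We put the step on the board: `[Pd:2]([Cl:4])(<-[C:3]1N(C(C)C)C=CN1C(C)C)[CH2:5][CH2:6]c1c(ccc(c1)OC)-c1oc(nn1)SCCC(O)=O>>[PdH:2]<-1(<-[C:3]2N(C(C)C)C=CN2C(C)C)(<-[CH2:5]=[CH:6]1c1c(ccc(OC)c1)-c1oc(nn1)SCCC(=O)O)[Cl:4]`

What happens here is a beta-hydride elimination at palladium. We begin by asking what sits on the metal. In the starting complex Pd2 carries a diisopropyl imidazolylidene carbene and chloride. The origin of the energies and structures is the neural network potential OrbMol v2. Next we trace the alkyl arm, which runs from Pd2 through C5 to C6. C6 carries an aryl ring, with an oxadiazole ring on the neighbouring ring carbon and a methoxy group opposite that oxadiazole. The oxadiazole in turn bears a sulfur-linked chain ending in a carboxylic acid. Which atoms move? As drawn, Pd2-H6 forms, and C6-H6 breaks; C6 joins Pd2 as part of the bound alkene. Does the metal already feel H6 before the step begins? At the start H6 and C6 are held by Pd2 in an agostic contact that is not drawn.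

How far has H6 travelled at the top? C6-H6 moves from 1.23 Å at the outset to 1.62 Å at the top. Pd2-H6 is 1.55 Å at the top and 1.53 Å at the finish. How does the metal hold the two carbons of the arm? Pd2-C6 is 2.26 Å at the outset and 2.23 Å at the top. At the outset Pd2-C5 is 2.02 Å, at the top 2.11 Å, at the finish 2.27 Å. What becomes of the link between them? At the top C5-C6 stands at 1.41 Å; it is 1.47 Å at the outset and 1.36 Å at the finish. We turn to the two other ligands. Pd2-C3 moves from 2.11 Å through 2.07 Å at the top to 2.00 Å. Pd2-Cl4 passes from 2.33 Å at the outset to 2.39 Å at the top and to 2.42 Å at the finish. Which partner faces which across the metal? On Pd2, C5 lies opposite C3 at the start and the former H6 opposite Cl4 at the end; rearranged forms were not computed.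

Now we come to the energies. OrbMol v2 aims to copy ωB97M-V/def2-TZVPD, and a small network trained at that level on similar steps corrected the electronic energies. We set our frame on the board before reading them. Values are gas-phase electronic energy, counted from the starting form. The climb to the top costs us an activation barrier of 1.5 kcal/mol. The path was followed from a single starting conformer. Counted from the start, the final form is 3.3 kcal/mol lower. In one direction, forward or back, the barrier lies near the method's error. Zero-point energy is not part of the electronic energies, and a hydrogen moves in this step. The earlier and later steps of the cycle were not computed.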